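In `N#Cc1ccc[c:5]([N+:3]#[C-:8])c1>>N#Cc1ccc[c:5]([C:8]#[N:3])c1`, the bonds that have to be made and broken lie among three labelled atoms: C5-C8 forms and C5-N3 breaks. The step drawn here, read from left to right, is a rearrangement of an isocyanide to a nitrile.

What is the reactant? It is a benzene ring of six carbons with two groups on it, a cyano group and an isocyano group. One ring carbon bearing hydrogen lies between the two substituted carbons, and the other three ring carbons that bear hydrogen complete the ring on the opposite side.

How is the isocyano group attached? C5 is the ring carbon that carries it, and the attachment runs through nitrogen: N3 is bonded to C5, and a triple bond joins N3 to C8. C8 is bonded to N3 alone and has no other neighbour. As drawn, N3 carries a formal positive charge and C8 a formal negative charge, and the group is the one place in the reactant with formal charges.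

What sits around the reacting atoms? Both ring neighbours of C5 bear hydrogen. The cyano group stands on a ring carbon that carries no label, and none of its bonds appears among the bonds that change.

What is new in the product? C5 now bears C8 through the new carbon-carbon bond, and N3 is the outer atom of the group, bonded to C8 alone by the triple bond. The formal charges are gone, and the ring now carries two cyano groups on the same two ring positions.

Barriers from the reactant at its lowest located minimum, in electronic energy, in the gas phase, on geometries optimised at B3LYP-D3(BJ)/def2-SVP. This step's barrier is 42.4 kcal/mol at B3LYP-D3(BJ)/def2-SVP and 37.3 kcal/mol at ωB97M-V/def2-TZVP: it moves by -5.1 kcal/mol. That move has a median of -5.0 kcal/mol in its class (192 steps computed alike) and runs from -5.7 kcal/mol to -4.8 kcal/mol in eight of ten: this step lies inside that span. Add the class's median to a barrier at B3LYP-D3(BJ)/def2-SVP: in eight of ten or more of these steps the sum lay within 0.7 kcal/mol of the barrier at ωB97M-V/def2-TZVP; on a next step of the class allow for as much. Held against this step: the sum, 37.4 kcal/mol, lies 0.1 kcal/mol from the barrier at ωB97M-V/def2-TZVP, 37.3 kcal/mol: inside the allowance.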